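Start with what sits on the reacting atoms, as drawn in `CC1(C)[CH2:8][C:9]1(N)[O:7][C:3](=O)O>>CC(C)([CH2:8][C:3](=O)O)[C:9](N)=[O:7]`: C9 carries an amino group and O7, and C3 carries O7, a carbonyl oxygen and a hydroxyl group. A carbon-carbon bond forms, a carbon-carbon bond breaks, a carbon-oxygen bond breaks and a carbon-oxygen single bond becomes a double bond: this pattern the step shares with the other members of its class, steps that start from one molecule, all from two public data sets, all recomputed alike. The sorting looks at the changing bonds and at which of them share an atom, at nothing beyond in the molecule; the members hold up to 10 non-hydrogen atoms.

The reactant is a cyclopropane. Its three ring atoms are C8, a methylene carbon; C9; and an unlabelled quaternary carbon with two methyl groups on it. C9 is the ring carbon with two heteroatoms, the amino nitrogen and O7. O7 links C9 to C3, and the group on the ring is a half ester of carbonic acid. C8 and C3 are joined through C9 and O7, a chain of four atoms with C8 at one end and C3 at the other. Neither structure carries a formal charge, and one molecule goes to one molecule, so the step as drawn is an isomerisation.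

C9-C8 breaks, and this opens the three-membered ring. C3-O7 breaks too, so C3 loses its link to the oxygen on the ring carbon. C8-C3 forms, a new carbon-carbon bond between the two ends of the chain. C9-O7 rises to a double bond. At the saddle point the reacting atoms C3, O7, C9 and C8 form a ring of four atoms. The product is open-chain: C8 now bears C3 as the carbon of a carboxylic acid, and C9 is the carbonyl carbon of a primary amide.

Counted from the minimum at the reactant end of the path: electronic energies, gas phase, geometries from B3LYP-D3(BJ)/def2-SVP throughout. 54.8 kcal/mol at B3LYP-D3(BJ)/def2-SVP, 56.0 kcal/mol at ωB97M-V/def2-TZVP: this step's barrier moves by +1.2 kcal/mol between the two. Its class, 107 steps computed alike, has a median of +3.0 kcal/mol for that change, with eight of ten from +0.7 kcal/mol to +5.0 kcal/mol: this step lies inside that span. For a next step of this class computed alike, add the class's median to its barrier at B3LYP-D3(BJ)/def2-SVP and allow 2.3 kcal/mol either way for the barrier at ωB97M-V/def2-TZVP: it held in eight of ten or more of these steps. With nothing added this step's barriers at B3LYP-D3(BJ)/def2-SVP and at ωB97M-V/def2-TZVP lie 1.2 kcal/mol apart; with the median added the sum reads 57.8 kcal/mol and misses by 1.8 kcal/mol: within the allowance; here the barrier at B3LYP-D3(BJ)/def2-SVP taken as it is lies nearer than the sum. This step belongs to the 107 steps counted.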